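Read the drawing with me, and start with what sits on the reacting atoms: `N#CC[C@@H:1]1[CH:8]=[CH:7][CH2:2][N:9]=[N:6]1>>N#CC/[CH:1]=[CH:8]/[CH:7]=[CH2:2].[N:9]#[N:6]`. As drawn, from left to right, this step is a retro-Diels-Alder loss of dinitrogen from a 3,6-dihydropyridazine to a diene.

Walk round the ring. As drawn it has six members: C1, C8, C7, C2, N9 and N6, in that order, with N6 bonded back to C1. What sits on C1? One hydrogen and a cyanomethyl group, which is a methylene carrying the cyano group. C1 is a stereocentre as drawn. And on C2? Two hydrogens, so C2 is a ring methylene. Next to C1 stands C8, and next to C2 stands C7. Each of these two carbons carries one hydrogen, and they share the ring's carbon-carbon double bond. The two nitrogens, N6 and N9, carry no hydrogen and share the ring's nitrogen-nitrogen double bond. You can now see that C1 and C2 are joined through C8 and C7 on one side and through N6 and N9 on the other. The cyano group stands off the ring, and its triple bond is drawn the same on both sides.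

Which bonds change? Two bonds break: C1-N6 and C2-N9. These are the links between the two nitrogens and the carbons of the ring. C1-C8 rises to a double bond, and C7-C2 rises to a double bond in the same step. N9-N6 rises to a triple bond. C8-C7 drops to a single bond. What stands on the right? You have the open-chain diene `[CH2:2]=[CH:7]/[CH:8]=[CH:1]/CC#N`, with its C1-C8 double bond drawn trans and C2 now a terminal methylene, beside dinitrogen `N#N`.

Counted from the reactant at its lowest located minimum; in this class one molecule passes through the saddle point; all at B3LYP-D3(BJ)/def2-SVP in the gas phase, the geometries and harmonic frequencies too. Added here is the change in zero-point energy, the energy that a molecule's vibrations keep even at absolute zero. In electronic energy 9.4 kcal/mol, with zero-point energy 7.8 kcal/mol: this reaction's correction comes to -1.6 kcal/mol. In the 337 reactions counted for this class the median correction is -1.8 kcal/mol, four in five from -2.0 kcal/mol to -1.6 kcal/mol. Taking 1.8 kcal/mol off the electronic barrier of each of these reactions gave the one with zero-point energy to within 0.2 kcal/mol in at least four cases in five: the margin to keep. For this reaction the median correction gives 7.6 kcal/mol, the computed barrier 7.8 kcal/mol: a gap of 0.2 kcal/mol, inside the margin.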